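`C[C@@H:9]1[CH2:8][C:1](CC#N)=[N:3]1>>C/[CH:9]=[N:3]\[C:1](CC#N)=[CH2:8]`

`C[Si](C)(C)[C:1]1=[N:3][C@H:9](C)[CH2:8]1>>C[Si](C)(C)[C:1](=[CH2:8])/[N:3]=[CH:9]\C`

Each of the two reactions drawn here, read from left to right, is a four-electron ring opening of a 1-azetine.

The one change between the structures sits on C1: the cyanomethyl member carries a cyanomethyl group there, the trimethylsilyl member a trimethylsilyl group. Everything else is common to both. Each reactant is a four-membered ring of C1, N3, C9 and C8, with a double bond between C1 and N3, a methyl group and a hydrogen on C9, and two hydrogens on C8. In both reactions C8-C9 breaks and no new link between atoms forms. C1-N3 drops to a single bond, while C8-C1 and N3-C9 each rise to a double bond. The changed group stands on neither end of C8-C9: its carbon or silicon is attached to C1, the ring atom next to C8, and C1 is itself an atom whose two ring bonds change order. Each product is an open chain: a methylene end, C8, double-bonded to C1, which holds the group, then N3, double-bonded to C9, which bears the methyl group.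

The barriers are told in electronic energy, all of them at B3LYP-D3(BJ)/def2-SVP; one set of geometries, from the gas phase, serves both media; both members' barriers are counted from the reactant at its lowest located minimum; two barriers that lie 1.0 kcal/mol or less apart count as too close to call.

The barriers in the gas phase are 38.5 kcal/mol for the cyanomethyl member and 37.3 kcal/mol for the trimethylsilyl member: the trimethylsilyl member has the lower one, by 1.2 kcal/mol.

In a conductor-like polarizable continuum model of acetonitrile one finds a barrier of 38.9 kcal/mol for the cyanomethyl member and of 37.8 kcal/mol for the trimethylsilyl member; the trimethylsilyl member's is the lower by 1.1 kcal/mol.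

With the change of medium the cyanomethyl member's barrier moves by +0.4 kcal/mol and the trimethylsilyl member's by +0.5 kcal/mol; the gap between the two, counted as the trimethylsilyl member's barrier less the cyanomethyl member's, changes from -1.2 kcal/mol to -1.1 kcal/mol, by 0.1 kcal/mol.

Taking the counted pairs of the class together, 399 pairs of 336 reactions, by size, the median move is 0.4 kcal/mol for a barrier and 0.4 kcal/mol for a gap, and eight gaps of ten move by 0.9 kcal/mol or less; among the 266 pairs with a called gap in the gas phase the order is the same in the conductor-like model of acetonitrile for 248, the other way round for none and too close to call for 18; the count holds this pair too.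

When a further pair of the class is taken up, the gap in the conductor-like model of acetonitrile is usually found within 0.9 kcal/mol of the gap in the gas phase; the barriers themselves move no further in this class: 0.4 kcal/mol in the median against 0.4 kcal/mol; how true the continuum model is lies outside these numbers.

Here the gap moves by 0.1 kcal/mol and so lies within the 0.9 kcal/mol that eight of ten keep; the trimethylsilyl member has the lower barrier in the gas phase and in the conductor-like model of acetonitrile alike: the order holds.

How often such an estimate holds was counted on some computed cases of the class; for further cases it may hold less often.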